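Which number is "the barrier" of this step, if one saddle point can be quoted in several ways?

Let us read the structures first: `c1(ccc(C[N:2]2C[C@@H](c3cc(ccc3C2)O)O)cc1)-c1ccccc1.[CH3:5][Cl:8]>>Oc1ccc2c(c1)[C@@H](O)C[N@@+:2](Cc1ccc(-c3ccccc3)cc1)([CH3:5])C2.[Cl-:8]`. On the left, N2 is a ring nitrogen bearing three carbons: two ring methylene carbons and the methylene carbon of a biphenylmethyl group. One of those ring methylene carbons is attached to the benzene ring that carries the phenol hydroxyl group, and the other stands next to the carbon that carries the second hydroxyl group. C5 carries three hydrogens and Cl8. On the right, N2 bears C5 as a fourth carbon and has a positive formal charge, and Cl8 stands alone as chloride with a negative charge. So N2-C5 forms and C5-Cl8 breaks.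

What happens here is a displacement of halide from an alkyl halide by a tertiary amine.

Three things are open. How high is the saddle point? How does that height depend on the kind of energy? And from where is it counted?

We need one convention before any number: counting starts at the separated molecules, with gas-phase electronic energy, unless noted. A neural network potential named OrbMol v2 produced both energies and geometries.

For this step, the saddle point has a barrier of 26.7 kcal/mol, in electronic energy, above the separated molecules. A single initial conformer underlies the barrier.

Now the kind of energy. Here we go directly from the bare electronic energy to free energy, with the low modes treated after Grimme. That treatment counts each vibration as something between an oscillator and a free rotor, closer to the rotor the softer the vibration. On that footing the saddle point has a barrier of 39.3 kcal/mol, in free energy (Grimme's treatment of low modes, 1 atm and 298 K), above the isolated molecules. In free energy, the barrier counted from the separated molecules lies 12.6 kcal/mol higher than in electronic energy.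

Now the zero of the count. With two partners, the count can begin in two places: with the molecules apart, or with the pair that they form. Returning to electronic energy, the saddle point has a barrier of 29.4 kcal/mol, in electronic energy, above the complex of both partners. Counting from the complex of both partners instead of the isolated molecules adds 2.7 kcal/mol to the electronic barrier. For free energy, the same zero gives a barrier of 32.5 kcal/mol, in free energy, above the partners' complex. The potential approximates ωB97M-V in def2-TZVPD.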